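Which bonds have to be made and broken in `CCOC(=O)[C:8]1=[CH:3][CH2:2][N:7]=[N:4][C@H:6]1C>>CCOC(=O)/[C:8]([CH:3]=[CH2:2])=[CH:6]\C.[N:7]#[N:4]`?

Two bonds have to break, C2-N7 and C6-N4, and each of them joins a ring carbon to a ring nitrogen. As drawn, from left to right, this step is a retro-Diels-Alder loss of dinitrogen from a 3,6-dihydropyridazine to a diene. The reactant is a six-membered ring of four carbons and two nitrogens, with one double bond between two of the carbons and another between the two nitrogens. An ethyl ester group stands on C8, which is doubly bonded to C3. C6 carries a methyl group and one hydrogen and is drawn as a stereocentre. C2 is a methylene carbon that links C3 to N7. The product side has two molecules. One is dinitrogen, made of N4 and N7, whose N4-N7 link rises to a triple bond. The other is an open-chain diene, a row of four carbons running C2, C3, C8, C6. In it, C2-C3 rises to a double bond, C3-C8 drops to a single bond, and C8-C6 rises to a double bond. C2 is now a methylene end. C6 is no longer a stereocentre, and the ester group and the methyl group are drawn on the same side of C8-C6.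

Both levels are run on one set of geometries, from B3LYP-D3(BJ)/def2-SVP; the energies are electronic, in the gas phase; reaction energies are differences between the separate, relaxed molecules of the two sides. This step's reaction energy reads -27.0 kcal/mol at B3LYP-D3(BJ)/def2-SVP and -32.0 kcal/mol at ωB97M-V/def2-TZVP: a shift of -5.0 kcal/mol. In this class, with 345 steps counted, the shift has a median of -5.0 kcal/mol, eight of ten from -6.5 kcal/mol to -3.4 kcal/mol; this step, one of those counted, lies inside that span. As to a further step of the class, the reaction energy at ωB97M-V/def2-TZVP is estimated as the one at B3LYP-D3(BJ)/def2-SVP less 5.0 kcal/mol, with a margin of 1.6 kcal/mol, as far as that span reaches from the median; the margin is on the shift between the two levels alone, not on how accurate either level is. On this step -27.0 kcal/mol less 5.0 kcal/mol gives -32.0 kcal/mol, which is the value computed at ωB97M-V/def2-TZVP to the tenth.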